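Let us start with what is on the board, `N#C[C@@H]1[NH:9]C[CH2:1]1>>N#C[C@@H]1[NH2+:9]C[CH-:1]1`. The reactant `N#C[C@H]1[CH2:1]C[NH:9]1` is a ring of four atoms: the nitrogen N9, a carbon that carries the cyano group, the carbon C1, and a methylene. N9 is a secondary amine nitrogen with one hydrogen of its own. C1 carries H1, and its two ring neighbours are the cyano-bearing carbon and the methylene, so C1 and N9 stand opposite each other in the ring and share no bond. The cyano group is attached to the neighbour of C1, not to C1 itself. In the product `N#C[C@H]1[CH-:1]C[NH2+:9]1` we draw a formal negative charge on C1 and a formal positive charge on N9. Two bonds change: C1-H1 breaks and N9-H1 forms, and the reacting atoms make up a ring of four at the saddle point.

Now, what would somebody say who has only these drawings? The forecaster reasoned that the cyano group, sitting one carbon away, should give the negative carbon next to no help, so that it would behave as a plain secondary alkyl anion. The forecaster also reasoned that separating charge with no counter-ion and no surrounding medium should be very costly, so the product should lie high above the reactant and the transition state should look like the product. The hydrogen would have to cross the ring through a tight arrangement, and the forecaster expected its bond to carbon to stretch a good deal beyond its normal length, while the bond to nitrogen should already be close to its final length. From all that came the expectation of a very high barrier and a late saddle point.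

We turn to the calculation, at B3LYP-D3(BJ)/def2-SVP in the gas phase. We look at the geometry to begin with. The starting minimum has C1-H1 at 1.10 Å at the reactant end of the path, and the other minimum has N9-H1 at 1.02 Å at the product end of the path. At the saddle point this level gives N9-H1 at 1.19 Å and C1-H1 at 1.66 Å at the transition state. The bond orders are the next thing we ask for: the Wiberg bond order (IAO basis) of N9-H1 at the transition state, 0.55, is larger than that of C1-H1, 0.30. Expressed as progress, the same analysis gives a mean progress of 66% over the two forming and breaking bonds (by Wiberg bond order) at the transition state. The charges tell us where the electrons sit on carbon: we find an IAO charge of -0.24 e on C1 at the reactant end of the path and then an IAO charge of -0.46 e on C1 at the transition state. The vibrational analysis shows a single imaginary frequency of 1383i cm-1, and the path runs in one stage.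

Then the energies. At this level we get a reaction energy of 69.7 kcal/mol in electronic energy between the minima at the two ends of the path, and the climb comes out as a barrier of 79.9 kcal/mol in electronic energy.

So we go down the forecaster's list, item by item. On the position of the saddle point: the blind forecast that the transition state would be late holds: the transition state is late. On the bond to nitrogen: the blind forecast of 1.22 Å for N9-H1 at the transition state came out 0.03 Å too long, which counts as a hit. On the bond to carbon: the forecast of 1.48 Å for C1-H1 came out 0.18 Å too short. On the energy: the blind forecast of 62.0 kcal/mol for the barrier in electronic energy above the minimum at the reactant end of the path came out 17.9 kcal/mol too low.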